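Which groups sit on the reacting atoms of `CC[C:7]#[N+:3][O-:4].CC(=O)[C:6]#[CH:1]>>CC[c:7]1[n:3][o:4][c:6](C(C)=O)[cH:1]1`? On the left, an ethyl group stands on C7, which is triply bonded to N3, and N3 carries O4. In the other molecule an acetyl group stands on C6, while C1 at the end of the triple bond bears hydrogen. C7-C1 and O4-C6 are the two bonds that form. The product holds a ring of five atoms. The step drawn here, read from left to right, is a 1,3-dipolar cycloaddition of a nitrile oxide to an alkyne.

What may one expect before any calculation? The forecaster reasoned that the ketone would lower the barrier by narrowing the frontier gap. For the energy of the reaction, it argued that two pi bonds would be traded for two sigma bonds. It expected the new ring to add extra stabilisation on top of that trade.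

A number needs a convention first. Unless something else is named, an energy here is an electronic energy at ωB97M-V/def2-TZVP on geometries from B3LYP-D3(BJ)/def2-SVP in the gas phase and a barrier is counted from the separated molecules. So how high is the climb? The calculation gives an 11.5 kcal/mol barrier above the separated molecules, in electronic energy at ωB97M-V/def2-TZVP//B3LYP-D3(BJ)/def2-SVP in the gas phase. As for that height, the blind forecast of 12.0 kcal/mol for the barrier in electronic energy above the separated molecules at ωB97M-V/def2-TZVP//B3LYP-D3(BJ)/def2-SVP in the gas phase proved 0.5 kcal/mol too high, which counts as a hit.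

What does a bare electronic energy leave out? Zero-point energy is the vibrational energy that a molecule retains at absolute zero. With that term included, the saddle point stands at a 12.2 kcal/mol barrier above the separated molecules, in electronic energy with zero-point energy at ωB97M-V/def2-TZVP//B3LYP-D3(BJ)/def2-SVP in the gas phase. Going from electronic energy to electronic energy with zero-point energy at B3LYP-D3(BJ)/def2-SVP in the gas phase moves the barrier, counted from the separated molecules, by 0.7 kcal/mol: the two values count as about the same. Enthalpy is the next kind to ask about, and it comes to an 11.8 kcal/mol barrier above the separated molecules, in enthalpy at ωB97M-V/def2-TZVP//B3LYP-D3(BJ)/def2-SVP in the gas phase. Going from electronic energy to enthalpy at B3LYP-D3(BJ)/def2-SVP in the gas phase moves the barrier, counted from the separated molecules, by 0.3 kcal/mol: the two values count as about the same.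

And free energy? Here the calculation has a 24.0 kcal/mol barrier above the separated molecules, in free energy (harmonic, 1 atm) at ωB97M-V/def2-TZVP//B3LYP-D3(BJ)/def2-SVP in the gas phase. Going from electronic energy to free energy (harmonic, 1 atm) at B3LYP-D3(BJ)/def2-SVP in the gas phase raises the barrier, counted from the separated molecules, by 12.5 kcal/mol. The treatment of the low modes is a further choice, which brings a 24.9 kcal/mol barrier above the separated molecules, in free energy (low modes after Grimme, 1 atm) at ωB97M-V/def2-TZVP//B3LYP-D3(BJ)/def2-SVP in the gas phase. The standard state is another choice, and the two treatments then stand at a 22.1 kcal/mol barrier above the separated molecules, in free energy (harmonic, 1 M) at ωB97M-V/def2-TZVP//B3LYP-D3(BJ)/def2-SVP in the gas phase and a 23.0 kcal/mol barrier above the separated molecules, in free energy (low modes after Grimme, 1 M) at ωB97M-V/def2-TZVP//B3LYP-D3(BJ)/def2-SVP in the gas phase.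

What happens if the structures stay and the method changes? Keeping the structures of the saddle point and of the minima on both sides as B3LYP-D3(BJ)/def2-SVP gave them, the barrier in electronic energy above the separated molecules in the gas phase is 6.5 kcal/mol at B3LYP-D3(BJ)/def2-SVP, 9.1 kcal/mol at B3LYP-D3(BJ)/def2-TZVP, 10.4 kcal/mol at M06-2X/6-31G(d), 6.6 kcal/mol at PBE0-D3(BJ)/def2-SVP and 11.5 kcal/mol at ωB97M-V/def2-TZVP. One comparison keeps the functional and changes the basis set: with B3LYP-D3(BJ)/def2-SVP as the reference, B3LYP-D3(BJ)/def2-TZVP//B3LYP-D3(BJ)/def2-SVP gives a barrier, counted from the separated molecules, that is 2.6 kcal/mol higher, in electronic energy in the gas phase. Another changes both: with B3LYP-D3(BJ)/def2-SVP as the reference, M06-2X/6-31G(d)//B3LYP-D3(BJ)/def2-SVP gives a barrier, counted from the separated molecules, that is 3.9 kcal/mol higher, in electronic energy in the gas phase. The third keeps the basis set: with B3LYP-D3(BJ)/def2-SVP as the reference, PBE0-D3(BJ)/def2-SVP//B3LYP-D3(BJ)/def2-SVP moves the barrier, counted from the separated molecules, by no more than 0.1 kcal/mol, in electronic energy in the gas phase: the two values count as about the same.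

Where does the step lead? The calculation finds a reaction energy of -80.4 kcal/mol between the minima at the two ends of the path, in electronic energy at ωB97M-V/def2-TZVP//B3LYP-D3(BJ)/def2-SVP in the gas phase. The geometry's own method has a reaction energy of -76.2 kcal/mol between the minima at the two ends of the path, in electronic energy at B3LYP-D3(BJ)/def2-SVP in the gas phase. The two sides also show a reaction energy of -87.3 kcal/mol between the separate, relaxed molecules of the two sides, in electronic energy at ωB97M-V/def2-TZVP//B3LYP-D3(BJ)/def2-SVP in the gas phase. The blind forecast of -70.0 kcal/mol for the reaction energy in electronic energy between the separate, relaxed molecules of the two sides at ωB97M-V/def2-TZVP//B3LYP-D3(BJ)/def2-SVP in the gas phase proved 17.3 kcal/mol too high.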